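`COC(=O)[c:8]1c(=O)o[cH:3][cH:6][cH:5]1.CO[CH:7]=[CH2:9]`

Bonds to make: C8-C9 and C3-C7, in `COC(=O)[c:8]1c(=O)o[cH:3][cH:6][cH:5]1.CO[CH:7]=[CH2:9]>>COC(=O)[C@@:8]12C(=O)O[C@@H:3]([CH:6]=[CH:5]1)[C@H:7](OC)[CH2:9]2`.

The step drawn here, read from left to right, is a Diels-Alder reaction of a 2-pyrone with an alkene.

Start with the pyrone. Its six-membered ring holds five carbons and one oxygen, and going round it I meet C8, the lactone carbonyl carbon, the ring oxygen, C3, C6 and C5, then C8 again. Written with alternating bonds, the ring has its two carbon-carbon double bonds at C8-C5 and C6-C3, which makes C8 and C3 the two ends of the diene. C8 carries the methyl ester group and is bonded to the lactone carbonyl carbon. C3 carries one hydrogen and is bonded to the ring oxygen. C5 and C6 carry one hydrogen each.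

Now the alkene, a methyl vinyl ether with its double bond at C9-C7. C7 carries the methoxy group and one hydrogen; C9 is the methylene end.

Pairing as drawn: the methylene end C9 goes to the ester-bearing C8, and the methoxy-bearing C7 goes to C3, the carbon on the ring oxygen. C9-C7 drops to a single bond. C8-C5 drops to a single bond, C6-C3 drops to a single bond, and C5-C6 rises to a double bond.

New in the product: a six-membered all-carbon ring, spanned between C8 and C3 by the lactone carbonyl carbon and oxygen as a bridge. C8 now has four carbon neighbours, and C3 bears C7, C6, the oxygen and its hydrogen.

B3LYP-D3(BJ)/def2-SVP for energies, geometries and harmonic frequencies alike, ideal gases at 298.15 K and 1 atm each; in this class two molecules meet at the saddle point, and barriers count from the separated molecules.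

Three terms lead from the electronic barrier to the free energy of activation: zero-point energy, thermal enthalpy, and minus the temperature times the entropy, each as a change.

A correction of +15.5 kcal/mol leads from this step's barrier of 19.4 kcal/mol in electronic energy to 34.9 kcal/mol in free energy.

Taken alone the entropy term amounts to +14.9 kcal/mol; joining two freely moving molecules into one unit at the saddle point trades translation and rotation for vibration.

180 steps of the class are counted: their median correction is +15.5 kcal/mol, and four of five run from +14.8 kcal/mol to +16.3 kcal/mol; this step's correction lies inside that range.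

With only the electronic barrier of a further step in hand: add 15.5 kcal/mol, keep 0.8 kcal/mol as margin; at least four of five counted steps lay inside.

Applied here the rule yields 34.9 kcal/mol, the calculation 34.9 kcal/mol; that leaves 0.0 kcal/mol, which is inside the margin.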